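`C=[C:9]1[O:3][C:8](=O)[C@@:2]1(C)C(F)(F)F>>C=[C:9]=[C:2](C)C(F)(F)F.O=[C:8]=[O:3]`

`C=[C:9]1[O:3][C:8](=O)[C@@:2]1(C)c1ccccn1>>C=[C:9]=[C:2](C)c1ccccn1.O=[C:8]=[O:3]`

The pair shown is made of two reactions of a single class: from left to right as drawn, a loss of carbon dioxide from a 4-alkylidene beta-lactone to an allene each time.

Same in both: the reacting core. The trifluoromethyl member and the 2-pyridyl member each have one molecule on the left-hand side, built on a four-membered ring of C2, C8, O3 and C9. C8 carries the carbonyl oxygen, C9 carries an exocyclic methylene, and C2 carries a methyl group plus the group that varies. Each member has two molecules on the right-hand side: an allene and carbon dioxide. Mapping the atoms: C8, O3 and the carbonyl oxygen make up the carbon dioxide; the methylene carbon, C9 and C2 make up the allene chain, with C9 in the middle.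

Bond changes, the same for both members: C2-C8 breaks and O3-C9 breaks, so the ring is gone. C2-C9 rises to a double bond, and C8-O3 rises to a double bond.

The one change is the group on C2. The trifluoromethyl member has a trifluoromethyl group there; the 2-pyridyl member has a 2-pyridyl group, joined through the ring carbon beside the ring nitrogen. On the left-hand side this group sits directly on C2, a ring atom whose bonds change. On the right-hand side it sits on C2 as well, now an end of the allene.

Neither the kind of energy nor the level changes: each number is an electronic reaction energy at B3LYP-D3(BJ)/def2-SVP; lower means more negative or less positive, and a lower member is named only where the two differ by more than 1.0 kcal/mol; in the solvent model no structure is relaxed again: reactants and products stand as optimised in the gas phase; for both members the reaction energy is taken between the separate, relaxed molecules of the two sides, right-hand side less left-hand side.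

For the reaction energy in the gas phase the calculation returns -0.5 kcal/mol for the trifluoromethyl member and -2.1 kcal/mol for the 2-pyridyl member; the two differ by 1.6 kcal/mol, with the 2-pyridyl member the lower.

In a conductor-like polarizable continuum model of acetonitrile the trifluoromethyl member shows a reaction energy of 0.1 kcal/mol, the 2-pyridyl member one of -1.5 kcal/mol, so that the 2-pyridyl member lies 1.6 kcal/mol lower.

The difference, the 2-pyridyl member's reaction energy less the trifluoromethyl member's, is itself a reaction energy: that of a formal exchange, the 2-pyridyl member's reaction run forwards and the trifluoromethyl member's run backwards.

The trifluoromethyl member's reaction energy shifts by +0.6 kcal/mol between the gas phase and the conductor-like model of acetonitrile; the 2-pyridyl member's shifts by +0.6 kcal/mol; the difference is -1.6 kcal/mol both times: unchanged to the tenth.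

In this class, where 40 pairs of 42 reactions are counted, 0.7 kcal/mol is the median size of a difference's change, 1.4 kcal/mol that of a reaction energy's shift; in eight pairs out of ten the change is 1.3 kcal/mol or less; a lower member can be named in the gas phase in 20 pairs: in the conductor-like model of acetonitrile the same member is lower in 14, the other in none, and the call is too close in 6; that count includes this pair.

For one more pair from the class, carry the difference in the gas phase over unchanged; eight times out of ten the difference in the conductor-like model of acetonitrile lies within 1.3 kcal/mol of that; of the 20 ranked pairs the ranking survives in 14; the 0.7 kcal/mol of a difference compares with 1.4 kcal/mol for a reaction energy on its own: at least double; the 1.3 kcal/mol reflects how the differences scatter, not how accurate the continuum model is.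

In this pair the difference is the same to the tenth at both settings, within the rule's 1.3 kcal/mol; the ranking is the same both times: the 2-pyridyl member lies lower in the gas phase and in the conductor-like model of acetonitrile.

How often such an estimate holds was counted on some computed cases of the class; for further cases it may hold less often.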